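`N#Cc1cccc([CH2:8][OH:5])c1.COC[CH:2]=[O:7]`

On the left of the board stand two molecules, and the groups on the reacting atoms are easy to read. C8 is a benzylic carbon: it carries O5 with its hydrogen H5, the hydrogen H8, and a benzene ring with a cyano group meta to it. C2 is the carbonyl carbon of an aldehyde: it is double-bonded to O7 and has a methoxymethyl group beside it. Here is the whole step as we draw it: `N#Cc1cccc([CH2:8][OH:5])c1.COC[CH:2]=[O:7]>>N#Cc1cccc([CH:8]=[O:5])c1.COC[CH2:2][OH:7]`.

The step drawn here, read from left to right, is an uncatalysed transfer of two hydrogens from an alcohol to a carbonyl group.

Reading the two sides against each other, we see two bonds form, H8-C2 and H5-O7, and two bonds break, H8-C8 and O5-H5. C8-O5 rises to a double bond, and C2-O7 drops to a single bond.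

What should happen on the way across? The forecaster reasoned that no intermediate would be needed, and it expected a single saddle point and one stage. The forecaster thought that the passage of H8 between two carbons would carry the cost of the step, and that H5 would simply keep pace between the two oxygens. The forecaster reasoned that the lack of any metal or acid to polarise the carbonyl would weigh on the barrier. The forecaster assumed near balance between the two ends of the reaction, and it pictured H8 passing between two carbons of similar character. The forecaster concluded that the transition state should be central, with the breaking of H8-C8 and the forming of H8-C2 running together.

Now we walk along the path from the reactant end. The setting, unless another is named: electronic energy, B3LYP-D3(BJ)/def2-SVP, the gas phase, with a barrier measured from the complex of the two partners. The bond orders are of Wiberg's kind, in the IAO basis.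

How many stages does the path have? The blind forecast that the path would run in one stage holds: the path has a single stage.

We put our finger on H8 and H5 and read their bonds: the point at 5% of the stretch of the path in which the bonds change has an electronic energy at B3LYP-D3(BJ)/def2-SVP in the gas phase of 8.5 kcal/mol above the complex of the two partners, with 1.95 Å for H8-C2 (bond order 0.05), 1.64 Å for H5-O7 (0.10), 1.11 Å for H8-C8 (0.88), 0.98 Å for O5-H5 (0.77).

Where does the transition state lie on this stretch? The transition state is reached at 47% of the stretch of the path in which the bonds change. The blind forecast that the transition state would be central holds: the four forming and breaking bonds have made 48% of their change in bond order at the transition state, on average: by that measure (under 40% early, over 60% late) it is central; where it lies on the way, in per cent of the stretch, is another measure.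

How high is that saddle point? The calculation gives a 33.2 kcal/mol barrier in electronic energy above the complex of the two partners at ωB97M-V/def2-TZVP//B3LYP-D3(BJ)/def2-SVP in the gas phase. The path itself has a 26.8 kcal/mol barrier in electronic energy above the complex of the two partners at B3LYP-D3(BJ)/def2-SVP in the gas phase. The blind forecast of 33.0 kcal/mol for the barrier in electronic energy above the complex of the two partners at B3LYP-D3(BJ)/def2-SVP in the gas phase turned out 6.2 kcal/mol too high.

How do the two breaking bonds, H8-C8 and O5-H5, run along the path? Along the path H8-C8 and O5-H5 change together. On the pair H8-C8 and H8-C2, the blind forecast that the two bonds would change together along the path is left without a verdict here.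

Now we read H8-C2 and H5-O7 again, on the other side of the saddle point: the point at 73% of the stretch of the path in which the bonds change has an electronic energy at B3LYP-D3(BJ)/def2-SVP in the gas phase of 11.7 kcal/mol above the complex of the two partners, with 1.11 Å for H8-C2 (bond order 0.84), 0.98 Å for H5-O7 (0.73), 1.75 Å for H8-C8 (0.09), 1.53 Å for O5-H5 (0.14).

At 73% of that stretch the path is not yet at its end: the energy there lies 11.4 kcal/mol above the minimum at the product end of the path. Last comes a reaction energy that comes to 0.3 kcal/mol in electronic energy between the minima at the two ends of the path at B3LYP-D3(BJ)/def2-SVP in the gas phase.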